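`C[C:9]1=[CH:3][C@@H:4](c2cccnc2)[O:5]1`

O5-C4 breaks and the ring that holds it opens; O5-C9 rises to a double bond, C3-C4 rises to a double bond, and C9-C3 drops to a single bond. All four changes belong to one reaction step, written with its atom labels as `C[C:9]1=[CH:3][C@@H:4](c2cccnc2)[O:5]1>>C[C:9](/[CH:3]=[CH:4]/c1cccnc1)=[O:5]`. The reactant, `C[C:9]1=[CH:3][C@@H:4](c2cccnc2)[O:5]1`, is a four-membered ring of three carbons and one oxygen. Its oxygen, O5, links C4 and C9, and the double bond of the ring joins C9 to C3. C9 carries the methyl group. C3 bears a single hydrogen and stands between C9 and C4. C4 is the saturated carbon of the ring: it bears one hydrogen and a pyridine ring, and it is the stereogenic centre of the reactant, with its configuration fixed in the drawing. The pyridine ring is attached through a carbon that has one ring carbon between it and the ring nitrogen. The atoms of this ring and of the methyl group keep all their drawn bonds. The product, `C[C:9](=[O:5])/[CH:3]=[CH:4]/c1cccnc1`, is an open chain attached to the pyridine ring. O5 is now a carbonyl oxygen on C9, and C9 is the carbon of a methyl ketone. C3 joins this carbonyl carbon to C4, and the double bond between C3 and C4 is drawn with the carbonyl group and the pyridine ring trans across it. The stereogenic centre at C4 has given way to this stereogenic double bond. Every substituent stays on the carbon that bore it in the reactant: the methyl group on C9, the pyridine ring on C4. A card of this reaction's class is counted over 54 reactions that we have computed ourselves, each with a path that joins its two ends; each is, as drawn, a four-electron ring opening of a 2H-oxete; all of them are computed here along the path that forms the new stereogenic double bond in the (E) form, start from a 2H-oxete with two groups, one of them a methyl group, and have 10 to 16 non-hydrogen atoms in all. The level is ωB97M-V/def2-TZVP//B3LYP-D3(BJ)/def2-SVP in the gas phase, the energies are electronic, and a barrier counts from the minimum at the reactant end of the path. From 18.9 kcal/mol to 26.8 kcal/mol run the middle eight tenths of the card's barriers; the median of all is 24.9 kcal/mol. How far such an estimate carries, the members show: left out in turn and given the median of the others, they are missed by 2.8 kcal/mol on the mean; for 56% of them the estimate lies within two kcal/mol. This reaction's own estimate, made without it, is 24.9 kcal/mol. Computed for this reaction itself, the barrier is 21.8 kcal/mol. Against the card's middle eight tenths this barrier lies inside the span. The estimate missed by 3.1 kcal/mol, too high; that is about as large as the card's mean error of 2.8 kcal/mol. At the saddle point, for O5-C4 eight of ten of the card's reactions have 1.96 Å to 2.07 Å, the card estimates 1.98 Å, and the calculation gives 1.97 Å. The saddle point is central, judged by how far the bond changes have come.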